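Let us start with what stands on the board. The reactant `[H]/[N:3]=[CH:6]\[CH:4]=[C:8]=O` is an open chain of four heavy atoms plus an oxygen. N3 carries one hydrogen and is doubly bonded to C6. C6 carries a hydrogen and is joined to C4. C4 carries a hydrogen too and is doubly bonded to C8, and C8 bears the terminal oxygen through a second double bond. The product `O=[C:8]1[CH:4]2[NH:3][CH:6]12` holds two three-membered rings that share one edge. One ring contains the nitrogen, the other contains the carbonyl carbon, and the oxygen stays on C8 throughout.

Which bonds have to be made? C6-C8 forms, and C4-N3 forms. Nothing is broken outright. The double bond C6-N3 drops to a single bond, and C4-C8 drops to a single bond as well.

What would one say from the drawings alone? The forecaster reasoned that the chain gives up its cumulated and conjugated double bonds for a tightly fused pair of small rings, so the climb should cost a good deal beyond an ordinary ring closure. It reasoned that such a costly product should pull the transition state late, toward the product side. On the sequence, the forecaster argued that C8 is the atom most willing to take on new bonding, and that C6 would reach it readily. The forecaster thought that N3 would find C4 an unattractive partner until the rest had closed, so C6-C8 was expected to change before C4-N3. With a single transition state and no intermediate pictured, the forecaster expected the path to run in one continuous stage.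

Now we walk the path, and we need our conventions on the board. For the energies, what follows is electronic energy at B3LYP-D3(BJ)/def2-SVP in the gas phase wherever nothing else is named, with each barrier counted from the minimum at the reactant end of the path. For the bonding measures, the bond orders are of Wiberg's kind, in the IAO basis and the charges are IAO charges.

We look at the two distances that are to become bonds, near the reactant end of the stretch: at 3% of the stretch of the path in which the bonds change the electronic energy at B3LYP-D3(BJ)/def2-SVP in the gas phase is 32.8 kcal/mol above the minimum at the reactant end of the path, with C6-C8 at 2.00 Å (bond order 0.14), C4-N3 at 2.30 Å (0.07).

Next we go to the top of the profile and look at the same two contacts. Where is that top? We find that the transition state comes at 52% of the stretch of the path in which the bonds change. In the optimised saddle-point region, at 52% of the stretch of the path in which the bonds change the electronic energy at B3LYP-D3(BJ)/def2-SVP in the gas phase is 81.8 kcal/mol above the minimum at the reactant end of the path, with C6-C8 at 1.63 Å (bond order 0.68), C4-N3 at 2.03 Å (0.49).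

How high is that, stated as a barrier? The calculation gives a barrier in electronic energy above the minimum at the reactant end of the path at B3LYP-D3(BJ)/def2-SVP in the gas phase that comes to 81.8 kcal/mol. A single-point refinement on the same geometry yields a barrier in electronic energy above the minimum at the reactant end of the path at ωB97M-V/def2-TZVP//B3LYP-D3(BJ)/def2-SVP in the gas phase that comes to 80.7 kcal/mol.

With the walk done, we can set the four commitments against it. On the height, the blind forecast of 55.0 kcal/mol for the barrier in electronic energy above the minimum at the reactant end of the path at B3LYP-D3(BJ)/def2-SVP in the gas phase came out 26.8 kcal/mol too low. The blind forecast that the transition state would be late does not hold: judged by how far the bond changes have come, the transition state is central. Turning to the sequence of the two new bonds: the forecast that C6-C8 would change before C4-N3 along the path has the numbers leaning in its favour: they put C6-C8 ahead, though not by enough on every measure for a firm call. And as to the shape of the path as a whole, the forecast that the path would run in one stage holds: along the path the bonds change in one stage.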